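How high is the barrier for spinning one aryl ring of this molecule around its bond to the naphthalene core? Start with the drawing: `COc1cc(C)cc2c(-c3ccc(O)cc3O)cc(-c3c(O)c4c(OC)cc(C)[cH:2][c:6]4[c:7](-[c:9]4[cH:4]cc(O)c[c:8]4[OH:1])[cH:10]3)c(O)c12`

It is a pair of naphthalene units joined ring to ring, each carrying a hydroxy, a methoxy and a methyl group, plus a phenyl ring with hydroxy groups. The moving part is C7-C9: C7 belongs to a naphthalene unit, and C9 belongs to the phenyl ring it carries. The step is a rotation around the bond that joins two aromatic rings, through the plane. Next to the axis, C8 bears a hydroxy group, C4 bears a hydrogen, C6 belongs to a fused ring and C10 bears a hydrogen. The neural network potential OrbMol v2 supplied both geometries and energies. In the flat form C6 lines up with C4, and C10 with C8. A second flat form, C6 beside C8, was left out.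

The forecaster looked at the drawing alone and reasoned from the neighbours of the bond. At the start, the forecaster thought, the peri hydrogen H2 and the hydroxy group on C8 together would force a strong twist, beyond what a plain phenyl on this kind of naphthalene position adopts, and the hydroxy hydrogen could lean toward the naphthalene ring face and favour a near-perpendicular arrangement. For the passage itself, the forecaster took the meeting of H2 and H4 as costing about what a phenyl-naphthalene planarisation costs. The oxygen meeting H10 was judged to add somewhat on top, partly offset as the hydroxy group could point its hydrogen away and oxygen tolerates a close contact with an aromatic hydrogen. Splaying bond angles at C7 and C9 and slight buckling of the rings were taken to relieve part of the load, while losing the ring-face contact from the start added a little. The distant naphthyl beside C10 was read as a mild buttress on H10 with no direct touch on the moving ring.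

On to the calculation, starting with energy. Numbers mean gas-phase electronic energy, measured from the starting form. This rotation faces an 18.5 kcal/mol barrier. The barrier belongs to one starting conformer. The guess for the barrier, 14.0 kcal/mol, was 4.5 kcal/mol too low. The potential aims to copy ωB97M-V with def2-TZVPD. Worth writing down before the geometry: end minus start comes to 0.4 kcal/mol, and the two count as level. Now the shape, point by point along the path. At the transition state the twist about C7-C9 comes to 14°; it is about 60° at the start and about 65° at the end. On the twist at the start the forecaster named 68°, which is about 8° too wide. At the saddle point the torsion C6-C7-C9-C8 comes to 162°. Next come the contacts worth sketching in the margin. Where C6 passes C4, the nearest approach is H2···H4 at 1.62 Å. Where C10 passes C8, the nearest approach is H10···O1 at 1.97 Å. Last on the list are the bond itself and one ring angle. C7-C9 reads 1.51 Å in the transition state, against 1.49 Å at the start and 1.49 Å at the end. The angle C7-C9-C4 reads 124° in the transition structure, against 122° at the start and 121° at the end.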